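The bonds to be made in `O=c1o[cH:9][cH:4][cH:6][c:8]1C(F)(F)F.CS[C:2]#[C:7]C>>CS[C:2]1=[C:7](C)[C@@H:9]2OC(=O)[C@@:8]1(C(F)(F)F)[CH:6]=[CH:4]2` are C8-C2 and C9-C7. As drawn, from left to right, this step is a Diels-Alder reaction of a 2-pyrone with an alkyne. The pyrone on the left is a six-membered ring of five carbons and one oxygen, with a carbonyl group on a ring carbon next to that oxygen. Counting round from the ring oxygen on the side away from the carbonyl group, C9 carries a hydrogen, then come C4 and C6, each with a hydrogen, and then C8, which carries the trifluoromethyl group and is bonded to the carbonyl carbon. In a drawing with localised double bonds, C9 is doubly bonded to C4 and C6 is doubly bonded to C8, while C4 and C6 are joined by a single bond. The other molecule is an alkyne: C2 bears the methylthio group, C7 bears a methyl group, and a triple bond joins C2 and C7. The new bond C8-C2 joins the carbon with the trifluoromethyl group to the carbon with the methylthio group, and the new bond C9-C7 joins the ring carbon on oxygen to the carbon with the methyl group. Within the former pyrone ring, C8-C6 drops to a single bond, C4-C9 drops to a single bond, and C6-C4 rises to a double bond. C2-C7 is a double bond in the product, where it was a triple bond in the alkyne. None of these changes takes a bonded pair of atoms apart. The product is a bicyclic lactone with C8 and C9 as its ring-junction atoms, linked by three bridges: C2-C7, C6-C4, and the ester unit of carbonyl carbon and ring oxygen. C8 has four carbon neighbours: C2, C6, the carbonyl carbon and the trifluoromethyl carbon. C9 has a hydrogen, the ring oxygen, C4 and C7 as neighbours, and the drawing fixes the configuration at both C8 and C9. All energies are electronic energies in the gas phase; each reaction energy is taken between the separate, relaxed molecules of the two sides; both levels are run on one set of geometries, from B3LYP-D3(BJ)/def2-SVP. For this step the calculation gives a reaction energy of -22.9 kcal/mol at B3LYP/def2-SVP and of -35.7 kcal/mol at B3LYP-D3(BJ)/def2-SVP; the shift is -12.8 kcal/mol. Among the 389 steps counted for this class, shifts run from -10.6 kcal/mol to -7.8 kcal/mol in eight cases of ten, with a median of -9.0 kcal/mol; this step, one of those counted, lies under that span. For a further step of this class, its reaction energy at B3LYP/def2-SVP less 9.0 kcal/mol stands for the one at B3LYP-D3(BJ)/def2-SVP, allowing 1.6 kcal/mol, as far as that span reaches from the median; such a margin covers the move from one level to the other and says nothing of the error left at the second. Worked on this step, -22.9 kcal/mol less 9.0 kcal/mol makes -31.9 kcal/mol; at B3LYP-D3(BJ)/def2-SVP the calculation gives -35.7 kcal/mol, 3.8 kcal/mol away, outside the margin.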